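Which groups sit on the reacting atoms, and what can be trusted from the drawing alone? Take the step as drawn: `C[C:4]#[N+:10][N-:8]/[CH:1]=[C:3](/Br)[CH3:9]>>C/[CH:4]=[N:10]/[N:8]=[CH:1]\[C:3](Br)=[CH2:9]`. On the left, C4 carries a methyl group and a triple bond to N10, which bears the positive charge. N8, with the negative charge, is bonded to N10 and to C1 of the vinyl group. C3, the next vinyl carbon, holds a bromine and the methyl carbon C9, and H9 is one of the hydrogens on C9. Two bonds to that hydrogen are at stake: H9-C9 breaks and H9-C4 forms. The drawing also asks for more. C9-C3 rises to a double bond, C3-C1 drops to a single bond, and C1-N8 rises to a double bond. N10-C4 is drawn triple on the left and double on the right.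

The step drawn here, read from left to right, is a [1,6] shift of hydrogen from a methyl group, cis to the dipole on the far carbon of the vinyl group, to the nitrile carbon of an N-vinyl nitrile imine, giving an azine. This shift is one of two rival steps of this nitrile imine, and this calculation does not show it to beat the other, ring closure to a 4H-pyrazole.

A sceptic now has to ask what is meant by the height of this step. How high does the saddle point stand, and does that height stay put when the kind of energy changes? Where does the product end up? Before any figure, the convention: what follows is electronic energy at ωB97M-V/def2-TZVP on geometries from B3LYP-D3(BJ)/def2-SVP in the gas phase, with each barrier counted from the reactant at its lowest located minimum, wherever nothing else is named.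

The passage of H9 from carbon to carbon faces a barrier that comes to 26.7 kcal/mol in electronic energy above the reactant at its lowest located minimum at ωB97M-V/def2-TZVP//B3LYP-D3(BJ)/def2-SVP in the gas phase. What becomes of that figure once vibrations enter through their zero-point energy? The same saddle point then stands at a barrier that comes to 24.1 kcal/mol in electronic energy with zero-point energy above the reactant at its lowest located minimum at ωB97M-V/def2-TZVP//B3LYP-D3(BJ)/def2-SVP in the gas phase. Is enthalpy a different matter? The calculation assigns a barrier that comes to 23.1 kcal/mol in enthalpy above the reactant at its lowest located minimum at ωB97M-V/def2-TZVP//B3LYP-D3(BJ)/def2-SVP in the gas phase. And free energy, the quantity many readers reach for? Here the step has a barrier that comes to 25.9 kcal/mol in free energy (harmonic, 1 atm) above the reactant at its lowest located minimum at ωB97M-V/def2-TZVP//B3LYP-D3(BJ)/def2-SVP in the gas phase.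

That figure treats every vibration as harmonic, so the soft ones deserve a question. The treatment of low modes after Grimme gives each vibration an entropy between that of a harmonic oscillator and that of a free rotor, closer to the rotor the softer the vibration, while zero-point energy and enthalpy stay harmonic. Treated this way, the step has a barrier that comes to 25.4 kcal/mol in free energy (low modes after Grimme, 1 atm) above the reactant at its lowest located minimum at ωB97M-V/def2-TZVP//B3LYP-D3(BJ)/def2-SVP in the gas phase.

What of the standard state? In the harmonic treatment the step has a barrier that comes to 25.9 kcal/mol in free energy (harmonic, 1 M) above the reactant at its lowest located minimum at ωB97M-V/def2-TZVP//B3LYP-D3(BJ)/def2-SVP in the gas phase. With low modes after Grimme it has a barrier that comes to 25.4 kcal/mol in free energy (low modes after Grimme, 1 M) above the reactant at its lowest located minimum at ωB97M-V/def2-TZVP//B3LYP-D3(BJ)/def2-SVP in the gas phase.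

Where, then, does the path end? The step has a reaction energy of -20.3 kcal/mol in electronic energy between the minima at the two ends of the path at B3LYP-D3(BJ)/def2-SVP in the gas phase. It also has a reaction energy of -26.3 kcal/mol in electronic energy between the minima at the two ends of the path at ωB97M-V/def2-TZVP//B3LYP-D3(BJ)/def2-SVP in the gas phase.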